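`C[CH2:4][OH:6].c1cncc(C[CH:9]=[O:5])c1>>C[CH:4]=[O:6].c1cncc(C[CH2:9][OH:5])c1`

`C[CH2:4][OH:6].C1COC(C[CH:9]=[O:5])O1>>C[CH:4]=[O:6].C1COC(C[CH2:9][OH:5])O1`

The two reactions shown share their class: either one, taken from left to right as drawn, is an uncatalysed transfer of two hydrogens from an alcohol to a carbonyl group.

Single change: the 3-pyridyl member carries a 3-pyridyl group where the 1,3-dioxolan-2-yl member carries a 1,3-dioxolan-2-yl group. For later me: the 3-pyridyl group is a six-membered ring with one nitrogen; the 1,3-dioxolan-2-yl group is a five-membered ring with two oxygens, attached through the carbon between them. Left-hand side, both members: ethanol, whose C4 bears H4 and O6, with H6 on O6, plus an aldehyde whose carbonyl carbon C9 is double-bonded to O5 and joined to a methylene carbon that holds the group. Right-hand side, both members: acetaldehyde, with C4 double-bonded to O6, plus a primary alcohol, with C9 bearing the former H4 and O5, and the former H6 on O5. New on the right-hand side: H4-C9 and H6-O5. Gone: H4-C4 and O6-H6. C4-O6 rises to a double bond; C9-O5 drops to a single bond. On each side the group is bonded to that methylene carbon, and that carbon is bonded to C9: one atom lies between the group and C9.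

Either member's reaction energy is a difference between the separate, relaxed molecules of the two sides: right-hand side less left-hand side; reactants and products keep their gas-phase structures, and the solvent model is applied to these in a single-point calculation; the reaction energies compared are electronic ones, from the single level B3LYP-D3(BJ)/def2-SVP; reaction energies are ranked with their signs, the more negative being the lower, and not ranked at 1.0 kcal/mol or less apart.

The 3-pyridyl member's reaction energy in the gas phase amounts to -2.5 kcal/mol, the 1,3-dioxolan-2-yl member's to -4.6 kcal/mol: the 1,3-dioxolan-2-yl member is lower in reaction energy by 2.1 kcal/mol.

In a conductor-like polarizable continuum model of toluene the reaction energy of the 3-pyridyl member is -2.1 kcal/mol and that of the 1,3-dioxolan-2-yl member -4.1 kcal/mol; the 1,3-dioxolan-2-yl member's reaction energy is the lower of the two, by 2.0 kcal/mol.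

The difference, the 1,3-dioxolan-2-yl member's reaction energy less the 3-pyridyl member's, is what a formal exchange would cost or give: the 1,3-dioxolan-2-yl member's reaction forwards together with the 3-pyridyl member's backwards.

On going from the gas phase to the conductor-like model of toluene the reaction energy of the 3-pyridyl member shifts by +0.4 kcal/mol, the one of the 1,3-dioxolan-2-yl member by +0.5 kcal/mol; the difference was -2.1 kcal/mol and becomes -2.0 kcal/mol: a change of 0.1 kcal/mol.

Within the class (242 counted pairs from 215 reactions), 0.3 kcal/mol is the median size of a difference's change, 0.5 kcal/mol that of a reaction energy's shift; in eight pairs out of ten the change is 0.6 kcal/mol or less; a lower member can be named in the gas phase in 153 pairs: in the conductor-like model of toluene the same member is lower in 146, the other in none, and the call is too close in 7; this pair is part of that count.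

In the case of one more pair from this class, the difference in the gas phase serves as the estimate in the conductor-like model of toluene, to within 0.6 kcal/mol eight times out of ten; the ranking is kept in 146 of 153 ranked pairs; for a single reaction energy the median shift is 0.5 kcal/mol, above the difference's 0.3 kcal/mol yet under two times that; the counts compare one setting with the other and give no verdict on the continuum model.

For this pair the rule is off by 0.1 kcal/mol, a miss within the 0.6 kcal/mol that covers eight pairs in ten; the 1,3-dioxolan-2-yl member stays the lower member, in the gas phase and in the conductor-like model of toluene.

How often such an estimate holds was counted on some computed cases of the class; for further cases it may hold less often.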